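The groups at the reacting atoms can be read off the reaction as drawn: `COC(=O)[C:4](S(C)(=O)=O)=[N+:8]=[N-:3].CC(=O)[C:2]#[CH:1]>>COC(=O)[C@:4]1(S(C)(=O)=O)[N:8]=[N:3][C:2](C(C)=O)=[CH:1]1`. The step drawn here, read from left to right, is a 1,3-dipolar cycloaddition of a diazo compound to an alkyne.

In `COC(=O)[C:4](=[N+:8]=[N-:3])S(C)(=O)=O`, C4 carries two substituents besides the diazo unit: a methyl ester, attached through its carbonyl carbon, and a methylsulfonyl group, attached through sulfur. C4 bears no hydrogen. It is double-bonded to N8, which carries a formal positive charge and is in turn double-bonded to the terminal N3, which carries a formal negative charge. The partner, `[CH:1]#[C:2]C(C)=O`, is a terminal alkyne with a ketone next to the triple bond: C2 bears an acetyl group, and C1, at the other end of the triple bond, bears one hydrogen.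

Two bonds form, each joining an atom of one molecule to an atom of the other. C4-C1 is the new carbon-carbon bond, and it links the carbon with the ester and sulfonyl groups to the hydrogen-bearing end of the alkyne. N3-C2 is the new carbon-nitrogen bond, and it links the terminal nitrogen to the carbon with the acetyl group. C4-N8 drops to a single bond. C1-C2, a triple bond in the alkyne, is drawn as a double bond in the product. N8 and N3 are drawn doubly bonded on both sides of the equation. The equation shows the two ends of the step; it does not show the sequence in which the new bonds arise.

The product, `COC(=O)[C@@:4]1(S(C)(=O)=O)[CH:1]=[C:2](C(C)=O)[N:3]=[N:8]1`, is a neutral five-membered ring of C4, N8, N3, C2 and C1. C4 now bears the ester, the methylsulfonyl group, N8 and C1, and it is drawn as a stereocentre of one configuration; C2 bears the acetyl group and C1 its hydrogen.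

In this class two molecules meet at the saddle point; level, geometries and harmonic frequencies: B3LYP-D3(BJ)/def2-SVP, gas phase; both barriers count from the separated molecules. Zero-point energy is what a molecule's vibrations keep at absolute zero; a barrier takes in its change from starting point to saddle point. This reaction's barrier: 10.3 kcal/mol in electronic energy, 10.8 kcal/mol with zero-point energy; the correction is +0.5 kcal/mol. In the 227 reactions counted for this class the median correction is +0.8 kcal/mol, four in five from +0.5 kcal/mol to +1.2 kcal/mol. Adding 0.8 kcal/mol to the electronic barrier of each of these reactions gave the one with zero-point energy to within 0.4 kcal/mol in at least four cases in five: the margin to keep. 10.3 kcal/mol plus 0.8 kcal/mol makes 11.1 kcal/mol; computed: 10.8 kcal/mol; the gap, 0.3 kcal/mol, lies inside the margin. This step's electronic barrier is better taken from ωB97M-V/def2-TZVP, which on the same geometries gives 18.9 kcal/mol.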